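I start from the reaction as drawn: `N#CC[N:3]=[N+:8]=[N-:2].C[Si](C)(C)OC[C:5]#[CH:1]>>C[Si](C)(C)OC[c:5]1[n:2][n:8][n:3](CC#N)[cH:1]1`. Two bonds have to be made, N3-C1 and N2-C5. No bond breaks outright: the nitrogen chain of the azide stays connected, and so do the two alkyne carbons. I read the atoms one by one. N3 carries the cyanomethyl group. N8 stands in the middle with the formal plus charge. N2 is the terminal nitrogen with the formal minus charge. C1 is the alkyne carbon that bears the hydrogen. C5 bears the methylene group, which leads through oxygen to the trimethylsilyl group. So N3 ends up on the carbon with the hydrogen, and N2 ends up on the substituted carbon. The product holds a five-membered ring of C5, N2, N8, N3 and C1. The cyano group and the silyl ether stay as they are in the drawing.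

The step drawn here, read from left to right, is a 1,3-dipolar cycloaddition of an azide to an alkyne.

The drawing gives me connections and no energy. So I ask two things. How high is the saddle point above the two separated molecules? How far does that number differ from level to level?

I take one set of structures: the saddle point and the minima on both sides, all optimised at B3LYP-D3(BJ)/def2-SVP. Every other level here is a single point on those structures. Now I need an energy. Unless something else is named, an energy here is an electronic energy at B3LYP-D3(BJ)/def2-SVP in the gas phase and a barrier is counted from the separated molecules.

For the climb to the saddle point, I write down a barrier of 11.9 kcal/mol at B3LYP-D3(BJ)/def2-SVP in the gas phase, in electronic energy, above the separated molecules. The step as a whole comes with a reaction energy of -77.7 kcal/mol at B3LYP-D3(BJ)/def2-SVP in the gas phase, in electronic energy, between the separate, relaxed molecules of the two sides.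

Next I change the basis set and keep the functional of the optimisation. The climb now comes out as a barrier of 15.4 kcal/mol at B3LYP-D3(BJ)/def2-TZVP//B3LYP-D3(BJ)/def2-SVP in the gas phase, in electronic energy, above the separated molecules. I note the shift: set against B3LYP-D3(BJ)/def2-SVP, B3LYP-D3(BJ)/def2-TZVP//B3LYP-D3(BJ)/def2-SVP raises the barrier, counted from the separated molecules, by 3.5 kcal/mol; both barriers are in electronic energy in the gas phase. For the whole step, the calculation has a reaction energy of -68.7 kcal/mol at B3LYP-D3(BJ)/def2-TZVP//B3LYP-D3(BJ)/def2-SVP in the gas phase, in electronic energy, between the separate, relaxed molecules of the two sides.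

Now I turn to the other functional in my set, with the basis set of the optimisation. Here the climb comes out as a barrier of 11.9 kcal/mol at PBE0-D3(BJ)/def2-SVP//B3LYP-D3(BJ)/def2-SVP in the gas phase, in electronic energy, above the separated molecules. Again I note the shift: set against B3LYP-D3(BJ)/def2-SVP, PBE0-D3(BJ)/def2-SVP//B3LYP-D3(BJ)/def2-SVP moves the barrier, counted from the separated molecules, by 0.0 kcal/mol: the two values count as about the same; both barriers are in electronic energy in the gas phase. The whole step comes with a reaction energy of -86.8 kcal/mol at PBE0-D3(BJ)/def2-SVP//B3LYP-D3(BJ)/def2-SVP in the gas phase, in electronic energy, between the separate, relaxed molecules of the two sides.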